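Which bonds change in this step, and what does its barrier say about a next step of its class? In `C[C:9](CC#N)([CH3:2])[N+:4](C)(C)[O-:3]>>C[C:9](CC#N)=[CH2:2].C[N:4](C)[OH:3]`, the reacting carbon C9 carries a methyl group, a cyanomethyl group and the methyl carbon C2, and its fourth bond runs to N4. As drawn, from left to right, this step is a Cope elimination. The reactant `C[C:9]([CH3:2])(CC#N)[N+:4](C)(C)[O-:3]` is an amine oxide: N4 bears two methyl groups and a formal positive charge, and O3, bonded to N4 alone, bears a formal negative charge. C2 holds three hydrogens, and one of them, H2, is the hydrogen that passes to O3. The C9-N4 bond breaks, the H2-C2 bond breaks and the H2-O3 bond forms. The C2-C9 bond rises to a double bond in the alkene `[CH2:2]=[C:9](C)CC#N`, where C2 is a methylene end and C9 keeps its methyl and cyanomethyl groups. The other product, `C[N:4](C)[OH:3]`, is a neutral hydroxylamine with O3 now bearing the former H2. The geometries come from B3LYP-D3(BJ)/def2-SVP; the barriers, electronic energies in the gas phase, count from the reactant at its lowest located minimum. From B3LYP/def2-SVP to B3LYP-D3(BJ)/def2-SVP this step's barrier goes from 16.7 kcal/mol to 17.3 kcal/mol: by +0.6 kcal/mol. The median move among 81 steps of its class computed alike is +0.7 kcal/mol; eight of ten of those steps lie between -0.2 kcal/mol and +1.6 kcal/mol: this step lies inside that span. The class's median move, +0.7 kcal/mol, is smaller than the allowance, so it is the allowance that counts; take what B3LYP/def2-SVP gives for the barrier of a next step computed alike, add the class's median, and the result estimates the B3LYP-D3(BJ)/def2-SVP barrier within an allowance of 0.9 kcal/mol: in eight of ten cases or more a counted step stayed within the allowance. Before anything is added, this step's two barriers stand 0.6 kcal/mol apart; the median puts the sum at 17.4 kcal/mol, a distance of 0.1 kcal/mol: within the allowance. None of the 81 steps counted is this step. B3LYP-D3(BJ)/def2-SVP puts this step's barrier too low: on the same geometries ωB97M-V/def2-TZVP gives 26.7 kcal/mol.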